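The same two molecules stand at the start of both paths, `[N-:4]=[N+:3]=[O:1]` and `C1CC([CH:6]=[CH2:2])C1`, and what differs is the way they join. One molecule is a chain of three atoms, with O1 at one end, N4 at the other and N3 in the middle; the drawing puts a formal positive charge on N3 and a formal negative charge on N4. The other molecule has a carbon-carbon double bond between C2 and C6. C6 holds a ring of four carbons, while C2 is the methylene end.

Each end of the chain can bond to either end of the double bond, and that leaves two ways to pair them. On the substituted carbon at nitrogen path, drawn as `[N-:4]=[N+:3]=[O:1].C1CC([CH:6]=[CH2:2])C1>>C1CC([C@@H:6]2[N:4]=[N:3][O:1][CH2:2]2)C1`, O1-C2 forms and N4-C6 forms, giving `C1CC([C@H]2CON=N2)C1`. On the substituted carbon at oxygen path, drawn as `[N-:4]=[N+:3]=[O:1].C1CC([CH:6]=[CH2:2])C1>>C1CC([C@@H:6]2[O:1][N:3]=[N:4][CH2:2]2)C1`, O1-C6 forms and N4-C2 forms, giving `C1CC([C@H:6]2[CH2:2][N:4]=[N:3][O:1]2)C1`. Two bonds form on each path, and each product has a new five-membered ring. O1-N3 drops to a single bond on both paths, and so does the bond between C2 and C6. The five atoms of the new ring are the same on both sides of the fork; their sequence around the ring is what tells the products apart.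

The drawings say which bonds change and leave everything else open. Three things have to be known. How long are the new bonds at each transition state? How high does each barrier stand? And what distinguishes one transition state from the other?

Begin with the substituted carbon at nitrogen path, where the reacting atoms form a ring of five atoms at the transition state, as they do on the other path. The optimised structure has O1-C2 at 2.06 Å and N4-C6 at 2.02 Å at the transition state of the substituted carbon at nitrogen path. A length says where two atoms stand, and a careful reader asks for a second measure of the bonding between them. By bond order is meant the Wiberg bond order in the IAO basis, at B3LYP-D3(BJ)/def2-SVP. On that measure, O1-C2 has made 38% of its change in bond order at the transition state of the substituted carbon at nitrogen path, and N4-C6 has made 44% of its change in bond order.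

What do the same two questions bring on the substituted carbon at oxygen path? Here the calculation finds O1-C6 at 2.12 Å and N4-C2 at 2.00 Å at the transition state of the substituted carbon at oxygen path. Counted by bond order, O1-C6 has made 34% of its change in bond order, and N4-C2 has made 46% of its change in bond order.

Geometry alone puts no height on either saddle point, so the energies have to come in now. Here the level is ωB97M-V/def2-TZVP//B3LYP-D3(BJ)/def2-SVP in the gas phase, energies are told in electronic energy and a barrier is measured from the separated molecules, save where something else is named. How high, then, does each barrier stand? In the calculation, from the substituted carbon at oxygen path to the substituted carbon at nitrogen path the barrier in electronic energy above the separated molecules at ωB97M-V/def2-TZVP//B3LYP-D3(BJ)/def2-SVP in the gas phase goes up by 1.4 kcal/mol, from 27.0 kcal/mol to 28.4 kcal/mol. With both heights on the table, the fork has its verdict: the substituted carbon at oxygen path is favoured over the substituted carbon at nitrogen path, of the paths computed.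

What sets the two transition states apart? One question to put is where each stands along its own path. Here the transition state of the substituted carbon at oxygen path is early, and the transition state of the substituted carbon at nitrogen path is central.

The products deserve the same scrutiny, and the question is how the two sides of each reaction compare. For the two rings, the reaction energy in electronic energy between the separate, relaxed molecules of the two sides at ωB97M-V/def2-TZVP//B3LYP-D3(BJ)/def2-SVP in the gas phase on the substituted carbon at oxygen path, -14.4 kcal/mol, is lower than that on the substituted carbon at nitrogen path, -12.8 kcal/mol.

One doubt remains: how far does the gap hang on the level used for the energies? At the level of the geometries, the barrier in electronic energy above the separated molecules at B3LYP-D3(BJ)/def2-SVP in the gas phase on the substituted carbon at oxygen path, 21.6 kcal/mol, is lower than that on the substituted carbon at nitrogen path, 23.3 kcal/mol.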